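Which bonds have to be made and broken in `C[C:8](=O)[N:5](C)/[C:6](C)=[N:4]/C(F)F>>C[C:8](=O)[N:4](C(F)F)/[C:6](C)=[N:5]/C`?

As drawn, from left to right, this step is a 1,3-shift of an acyl group between the two nitrogens of an amidine.

Which labelled atoms take part in that change? C8-N4 forms and C8-N5 breaks. Within the amidine core, N5-C6 rises to a double bond and C6-N4 drops to a single bond.

What is the reactant? It is an open-chain amidine whose central carbon, C6, bears a methyl group. N5 is singly bonded to C6 and carries a methyl group and an acetyl group, whose carbonyl carbon is C8. N4 is doubly bonded to C6 and carries a difluoromethyl group.

What is the product? It is an isomer of the reactant. N4 now carries the difluoromethyl group and the acetyl group, and N5 keeps its methyl group as the doubly bonded nitrogen.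

What sits at the reacting atoms? C8 has a doubly bonded oxygen and a methyl group beside its bond to nitrogen. The carbon attached to N4 bears two fluorines and a hydrogen.

One level serves throughout, B3LYP-D3(BJ)/def2-SVP, and the energies are electronic; no structure was relaxed in a solvent model: each such model acts on the gas-phase geometries as they are; the zero of every barrier is the reactant at its lowest located minimum. For this step the calculation gives a barrier of 28.9 kcal/mol in the gas phase and of 26.4 kcal/mol in a conductor-like polarizable continuum model of acetonitrile, a shift of -2.5 kcal/mol with the change of medium. Among the steps counted for the class, 86 in all, the median of the shifts is -2.1 kcal/mol, and -3.8 kcal/mol to -0.8 kcal/mol is the span of eight in ten; this step is one of the counted; it lies within that span. Where a further step of this class comes in, to get the barrier in the conductor-like model of acetonitrile, take 2.1 kcal/mol off the one in the gas phase; the margin that goes with the estimate is 1.7 kcal/mol (so far does the span reach from its median); such a margin leaves the continuum model's own error aside; the margin of this class is larger than half of its median shift (1.7 kcal/mol against 2.1 kcal/mol): in eight of ten counted steps the barrier shifts the same way, by -3.8 kcal/mol at one end and -0.8 kcal/mol at the other. This step's barrier by the rule is 28.9 kcal/mol less 2.1 kcal/mol, which is 26.8 kcal/mol; computed in the conductor-like model of acetonitrile, the barrier is 26.4 kcal/mol, so that 0.4 kcal/mol lies between the two, inside the margin; without the 2.1 kcal/mol of the rule the gap is 2.5 kcal/mol.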